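`CS[C:6](=[S:5])[O:1][CH2:3]/[CH:7]=[CH:9]/c1cccc(C(F)(F)F)c1`

The ring to look at has six atoms: S5, C6, O1, C3, C7 and C9. Here is the reaction as drawn, with those atoms numbered: `CS[C:6](=[S:5])[O:1][CH2:3]/[CH:7]=[CH:9]/c1cccc(C(F)(F)F)c1>>CS[C:6]([S:5][C@@H:9](c1cccc(C(F)(F)F)c1)[CH:7]=[CH2:3])=[O:1]`. The step drawn here, read from left to right, is a [3,3] rearrangement of an O-allylic thiono compound to the S-allylic thiolo compound, drawn as one step.

As I read the left side, C6 is the central carbon of the thiono group: it holds S5 by a double bond, and a methylthio group and O1 by single bonds. O1 is tied to the methylene carbon C3, C3 is tied to C7, and the double bond of the chain runs from C7 to C9. C9 carries the benzene ring, which has the trifluoromethyl group at its meta position. On the right side, S5 is bonded to C9, the double bond of the chain runs from C3 to C7, and C6 holds O1 by a double bond. So S5-C9 forms and O1-C3 breaks. C6-O1 rises to a double bond and C3-C7 rises to a double bond, while S5-C6 drops to a single bond and C7-C9 drops to a single bond.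

Two things are open for me: where the transition state lies on the path, and in what order the two bonds S5-C9 and O1-C3 change. The level is B3LYP-D3(BJ)/def2-SVP in the gas phase, the energies are given in electronic energy and a barrier is counted from the minimum at the reactant end of the path, unless something else is named. The transition state computed for this step is a boat. The bond orders are of Wiberg's kind, in the IAO basis and the charges are IAO charges.

Where does the transition state lie? The transition state is reached at 35% of the stretch of the path in which the bonds change. The atoms to watch there are S5, C9, O1 and C3. The point at 35% of the stretch of the path in which the bonds change has an electronic energy at B3LYP-D3(BJ)/def2-SVP in the gas phase of 23.0 kcal/mol above the minimum at the reactant end of the path, with 2.71 Å for S5-C9 (bond order 0.25), 2.05 Å for O1-C3 (0.31). The climb to this transition state comes out as a 23.0 kcal/mol barrier in electronic energy above the minimum at the reactant end of the path at B3LYP-D3(BJ)/def2-SVP in the gas phase. Beside it stands a 29.9 kcal/mol barrier in electronic energy above the minimum at the reactant end of the path at ωB97M-V/def2-TZVP//B3LYP-D3(BJ)/def2-SVP in the gas phase.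

Which of the bonds S5-C9 and O1-C3 has come further at the transition state? O1-C3 is further along than S5-C9 at the transition state. And how far have the bond changes come overall at that point? Judged by how far the bond changes have come at the transition state, 46% on average (under 40% early, over 60% late), the transition state is central; the per cent of the stretch says where it lies on the way, which is another measure.

Do the two bonds change together or one after the other? Along the path O1-C3 changes before S5-C9. Along the path the bonds change in one stage. Take O1-C3: O1-C3 has made half of its change by 26% of the stretch of the path in which the bonds change. Now S5-C9: S5-C9 has made half of its change by 56% of that stretch.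

Back to S5-C9 and O1-C3: the point at 97% of the stretch of the path in which the bonds change has an electronic energy at B3LYP-D3(BJ)/def2-SVP in the gas phase of 9.1 kcal/mol above the minimum at the reactant end of the path, with 2.02 Å for S5-C9 (bond order 0.83), 2.69 Å for O1-C3 (0.02). At 97% of that stretch the path is not yet at its end: the energy there lies 13.1 kcal/mol above the minimum at the product end of the path. The step comes with a -4.0 kcal/mol reaction energy in electronic energy between the minima at the two ends of the path at B3LYP-D3(BJ)/def2-SVP in the gas phase.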